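The opening thought on seeing the drawn change, `NC(=O)/[CH:1]=[CH:8]/[CH:3]=[CH:4]/CCC[CH:5]=[CH2:2]>>NC(=O)[C@@H:1]1[CH2:2][C@@H:5]2CCC[C@@H:4]2[CH:3]=[CH:8]1`, is of one open chain closing into two fused rings. As drawn, from left to right, this step is an intramolecular Diels-Alder reaction. The drawing gives the rest of the setting. C1, C8, C3 and C4 make up a conjugated diene, with double bonds at C8-C1 and C4-C3. The amide group stands on C1. A tether of three methylene groups joins C4 to C5, and C5 carries a double bond to the methylene end C2. The product holds a five-membered ring fused to a six-membered ring. Two bonds form: C4-C5 closes the ring through the tether, and C1-C2 closes the ring that holds C8 and C3. C3-C8 rises to a double bond, while C4-C3, C8-C1 and C5-C2 each drop to a single bond. The amide group stays on C1 in the product, beside the new bond to C2.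

The forecaster reasoned that the amide group was the only activating substituent and that it sat on the diene. Polarization should therefore be modest. It mistook C1 for the electron-poor end of the diene, which with the amide group on C1 is the far carbon C4, and reasoned that C2 would be the electron-richer end of the alkene. By that reasoning, on electronic grounds alone, the C1-C2 contact would be the more advanced one. The forecaster argued that the short tether would pull C4 and C5 toward each other. It expected the tether to win, with C4-C5 shorter than C1-C2 at the saddle point. The forecaster pictured a central transition state, midway along the path. The forecaster judged that the unactivated alkene and the mild help of the amide group would leave an ordinary thermal barrier. It expected the entropic advantage of the intramolecular link to lower that barrier somewhat.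

The saddle point comes next. The calculation locates it with a single imaginary frequency of 503i cm-1, and the path runs in one stage. In the optimised structure the ring fusion is cis, and the carbonyl group on C1 has its oxygen on the same side of its bond to C1 as C8-C1. On the tether side, the optimised structure has a C4-C5 distance of 2.26 Å at the transition state. The forecast of 2.18 Å for C4-C5 is 0.08 Å shorter than the calculated value and counts as a hit. The amide side has a C1-C2 distance of 2.20 Å. The forecast of 2.30 Å for C1-C2 is 0.10 Å longer than the calculated value and counts as a hit. The guess that C4-C5 would be the shorter of the two does not hold, however: C1-C2 is slightly shorter at the saddle point. The path ends with a C4-C5 distance of 1.55 Å at the product end of the path and a C1-C2 distance of 1.54 Å.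

The electrons can be followed as well, and here bond orders are Wiberg bond orders in the IAO basis and charges are IAO charges, at B3LYP-D3(BJ)/def2-SVP. The two forming bonds stand at a bond order of 0.35 for C4-C5 at the transition state and a bond order of 0.38 for C1-C2. The three bonds of the diene chain carry a bond order of 1.43 for C3-C8, a bond order of 1.45 for C4-C3 and a bond order of 1.41 for C8-C1. The bond of the former alkene shows a bond order of 1.50 for C5-C2. Expressed as progress, C4-C5 has made 36% of its change in bond order, and C1-C2 has made 39% of its change in bond order. The two forming bonds have made 37% of their change in bond order on average, with a synchronicity of 0.96 at the transition state. In the motion across the saddle point, of the stretching of the two forming bonds in the imaginary mode, C4-C5 makes up 50%. C1-C2 and C4-C5 are about equally far along at the transition state. As for the position of the saddle point along the path, the blind forecast that the transition state would be central does not hold: the transition state is early.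

The reacting carbons can also be followed by their charges. The amide-bearing carbon appears as C1 with a charge of -0.21 e at the reactant end of the path and C1 with a charge of -0.17 e at the transition state. The methylene end appears as C2 with a charge of -0.29 e at the reactant end of the path and C2 with a charge of -0.26 e at the transition state. On the tether side stand C4 with a charge of -0.10 e at the reactant end of the path and C4 with a charge of -0.11 e at the transition state. Its partner across the new bond appears as C5 with a charge of -0.12 e at the reactant end of the path and C5 with a charge of -0.14 e at the transition state.

Energy is the remaining question. Unless something else is named, an energy here is a free energy (low modes after Grimme, 1 M) at ωB97M-V/def2-TZVP on geometries from B3LYP-D3(BJ)/def2-SVP in the gas phase and a barrier is counted from the reactant at its lowest located minimum. For the overall step the calculation places a reaction energy of -26.9 kcal/mol in free energy (low modes after Grimme, 1 M) between the reactant and the product, each at its lowest located minimum at ωB97M-V/def2-TZVP//B3LYP-D3(BJ)/def2-SVP in the gas phase. The climb to the saddle point comes out as a barrier of 30.9 kcal/mol in free energy (low modes after Grimme, 1 M) above the reactant at its lowest located minimum at ωB97M-V/def2-TZVP//B3LYP-D3(BJ)/def2-SVP in the gas phase. The blind forecast of 29.0 kcal/mol for the barrier in free energy (low modes after Grimme, 1 M) above the reactant at its lowest located minimum at ωB97M-V/def2-TZVP//B3LYP-D3(BJ)/def2-SVP in the gas phase lies 1.9 kcal/mol under the calculated value and counts as a hit.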